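`[Au+:4]<-1(<-[C:5](C)#[C:3]1c1cc(-c2n(nc(-c3cccc4c3nccc4)c2)CC)nnc1[NH2:2])<-[P:1](C)(C)C`

Our organic partner is an aminopyridazine with a propynyl arm, and that arm sits side-on on a gold cation through C3 and C5, while the amino nitrogen N2 sits on the ring carbon beside the one bearing the arm: `[Au+:4]<-1(<-[C:5](C)#[C:3]1c1cc(-c2n(nc(-c3cccc4c3nccc4)c2)CC)nnc1[NH2:2])<-[P:1](C)(C)C>>[Au:4](<-[P:1](C)(C)C)[C:3]1c2cc(-c3n(CC)nc(-c4cccc5cccnc54)c3)nnc2[NH2+:2][C:5]=1C`. At the start Au4 carries trimethylphosphine. An arrow shows a ligand atom that lends electrons to the metal, and arrows from neighbouring carbons stand together for one side-on hold. The pyridazine also carries a pyrazole with an ethyl group, and that pyrazole carries a quinoline. What happens here is the closure of a five-membered ring by a neighbouring heteroatom on a gold-bound alkyne. As drawn, C5-N2 forms, and Au4-C5 breaks. The geometries and energies stem from OrbMol v2, a neural network potential. The whole is a cation with one charge, computed without a counterion.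

The forecaster had the drawing, the kind of step, the method and a note on the starting form, and no number. The forecaster read the gold as a fairly soft, only moderately activating cation, its phosphine being a strong donor. It judged N2 a poor nucleophile, its lone pair spread into an electron-poor diazine ring, and reasoned that N2 had to twist out of conjugation to reach C5 while the endo closure forced the linear alkyne to bend strongly. The methyl on C5 seemed to add slight hindrance yet help that carbon carry positive charge, which favoured attack there. In the product the forecaster placed the charge on an ammonium nitrogen attached to an electron-poor ring, with nothing around to stabilize it, and it expected only weak polarization from the remote pyrazole and quinoline groups. A strong carbon-nitrogen sigma bond and a strong gold-vinyl bond pulled the other way, but the forecaster still judged the step uphill, with aromatic character arriving only after later proton loss. It then expected a substantial barrier and a rather late saddle point, with gold already slipped almost fully onto C3 and nearly sigma-bound. The forecaster finally reasoned by simple geometry from the Au4-C3 bond and a widened angle at C3 to the distance from Au4 to C5.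

OrbMol v2 imitates ωB97M-V/def2-TZVPD, and a small network taught at this level on similar steps corrected its electronic energies. The electronic energies hold no zero-point energy. Gas-phase electronic energy is meant, measured from the starting form. The closure faces a barrier of 15.1 kcal/mol. One starting conformer lies behind the barrier. For the barrier the forecast stood at 20.0 kcal/mol, 4.9 kcal/mol too high. The second minimum sits 6.1 kcal/mol below the first. The forecast of 9.0 kcal/mol for end minus start turned out 15.1 kcal/mol too high. The new ring sits behind 21.2 kcal/mol for the reverse step. The other steps of the cycle were left out. C5-N2 is 2.33 Å at the top of the barrier and 1.52 Å in the final form. For C5-N2 at the transition state the guess came to 1.85 Å, 0.48 Å too short. Au4-C5 is 2.33 Å in the starting form, 2.80 Å at the top of the barrier and 3.08 Å in the final form. The guess of 2.80 Å for Au4-C5 at the saddle point met the computed value. Au4-C3 goes from 2.29 Å through 2.11 Å at the top of the barrier to 2.07 Å. At the top of the barrier C3-C5 reads 1.26 Å; it is 1.22 Å in the starting form and 1.34 Å in the final form. The angle Au4-C3-C5 passes from 76° in the starting form to 110° at the top of the barrier and to 128° in the final form. At the top of the barrier the angle P1-Au4-C3 is 173°, in the final form 178°.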